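The tert-butoxy member: `CC(C)(C)O[C@H:9]1[CH:6]=[CH:4][CH2:7]1>>CC(C)(C)O/[CH:9]=[CH:6]/[CH:4]=[CH2:7]`

The 4-(methoxycarbonyl)phenyl member: `COC(=O)c1ccc([C@@H:9]2[CH:6]=[CH:4][CH2:7]2)cc1>>COC(=O)c1ccc(/[CH:9]=[CH:6]/[CH:4]=[CH2:7])cc1`

Each of the two reactions drawn here, read from left to right, is an electrocyclic ring opening of a cyclobutene.

The core is the same in both starting materials: a ring of four carbons holding one double bond, with one substituent on a ring carbon. In both, the ring runs C9, C6, C4, C7 and back to C9. C6 and C4 carry the double bond, C7 is the ring's methylene, and C9 is the carbon with the substituent. The bond changes are also the same in both. C9-C7 breaks, which opens the ring. No new bond forms between atoms that were apart. C9-C6 rises to a double bond, C4-C7 rises to a double bond, and C6-C4 drops to a single bond.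

The one thing changed is the group on C9. In the tert-butoxy member, C9 carries an oxygen that bears a tert-butyl group. In the 4-(methoxycarbonyl)phenyl member, C9 is bonded directly to a benzene ring, with a methyl ester at the para position of that ring. Either way the group sits right on C9, an atom of the bond that breaks. The products are open four-carbon chains with two double bonds, C7 as the terminal methylene and the group still on C9, with the group and C4 drawn trans across C9-C6.

At 1.0 kcal/mol or less a gap counts as too close to call; both kinds of energy rest on the geometries computed at B3LYP-D3(BJ)/def2-SVP, and the harmonic frequencies are computed there too; the barriers are given at B3LYP-D3(BJ)/def2-SVP, in the gas phase, all of them; for either member a barrier is the height above the reactant at its lowest located minimum; a free energy here means 298.15 K and an ideal gas at 1 atm for every molecule.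

The barriers in electronic energy are 23.4 kcal/mol for the tert-butoxy member and 27.5 kcal/mol for the 4-(methoxycarbonyl)phenyl member; between the two lies a gap of 4.1 kcal/mol, the tert-butoxy member being the lower.

The tert-butoxy member's barrier stands at 21.6 kcal/mol and the 4-(methoxycarbonyl)phenyl member's at 26.0 kcal/mol in free energy: the two lie 4.4 kcal/mol apart, and the tert-butoxy member has the lower barrier.

The barriers move by -1.8 kcal/mol for the tert-butoxy member and by -1.5 kcal/mol for the 4-(methoxycarbonyl)phenyl member between electronic energy and free energy; the gap between the two, counted as the 4-(methoxycarbonyl)phenyl member's barrier less the tert-butoxy member's, changes from +4.1 kcal/mol to +4.4 kcal/mol, by 0.3 kcal/mol.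

For the 177 pairs counted in this class, which 120 reactions make up, the median size of a barrier's move is 1.7 kcal/mol, that of a gap's move 0.4 kcal/mol; 0.7 kcal/mol or less is the move of eight gaps in ten; 110 of the pairs have a gap that is called in electronic energy: in free energy the order is kept in 100 of these, turned round in none and too close to call in 10; the count takes in this pair too.

For a further pair of this class, the estimate of the gap in free energy is the gap in electronic energy, to within 0.7 kcal/mol in eight cases of ten; against a gap's 0.4 kcal/mol, a barrier's own median move is 1.7 kcal/mol: twice as much or more; these numbers leave aside how near the harmonic treatment comes to the truth.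

The gap of this pair moves by 0.3 kcal/mol, which lies within the 0.7 kcal/mol that covers eight cases of ten; and the order stands: the lower barrier is the tert-butoxy member's in electronic energy and in free energy.

How often such an estimate holds was counted on some computed cases of the class; for further cases it may hold less often.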